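What sits on the reacting atoms? The reaction as drawn is `C[C:1](=[CH2:9])[C:6](F)=[CH2:8].Fc1cc(F)cc(C[CH:5]=[O:7])c1>>C[C:1]1=[C:6](F)[CH2:8][O:7][C@@H:5](Cc2cc(F)cc(F)c2)[CH2:9]1`. In the left-hand molecule C1 carries a methyl group and C6 carries a fluorine, and these two carbons stand between the methylene ends C9 and C8. The aldehyde carbon C5 bears a methylene group that links it to a ring with two fluorines, and O7 is the carbonyl oxygen. What has to change? Two bonds form, C9-C5 and C8-O7, and the product holds a ring of six atoms. C1-C6 rises to a double bond, while C9-C1, C6-C8 and C5-O7 each drop to a single bond.

As drawn, from left to right, this step is a hetero-Diels-Alder reaction of a diene with a heterodienophile.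

What could be said of the height of the barrier before any calculation? The forecaster reasoned that an unactivated aldehyde without a catalyst would react with difficulty. It argued that a carbonyl group would be a poorer dienophile than an alkene, and that the forming carbon-oxygen bond would be comparatively weak. On the energy of the whole step, the forecaster reasoned that trading two pi bonds for two sigma bonds in a new ring should release energy, but that giving up a strong carbonyl pi bond would temper the gain.

A barrier needs a definition before it needs a value. Here, unless something else is named, barriers are counted from the separated molecules and given in electronic energy, in the gas phase, at ωB97M-V/def2-TZVP//B3LYP-D3(BJ)/def2-SVP. The calculation arrives at a barrier of 25.3 kcal/mol at ωB97M-V/def2-TZVP//B3LYP-D3(BJ)/def2-SVP in the gas phase, in electronic energy, above the separated molecules. The blind forecast of 31.0 kcal/mol for the barrier in electronic energy above the separated molecules at ωB97M-V/def2-TZVP//B3LYP-D3(BJ)/def2-SVP in the gas phase turned out 5.7 kcal/mol too high.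

From where else can the count begin? The two partners can form a complex, and that minimum has a barrier of 29.4 kcal/mol at ωB97M-V/def2-TZVP//B3LYP-D3(BJ)/def2-SVP in the gas phase, in electronic energy, above the complex of the two partners. How far apart do the two zeros lie at the level of the geometries? Counted from the complex of the two partners the barrier in electronic energy at B3LYP-D3(BJ)/def2-SVP in the gas phase is 7.2 kcal/mol higher than counted from the separated molecules. The depth of the complex is no sharp number here: in a double-zeta basis close partners borrow each other's basis functions, and that lowers both the complex and the transition state by a few kcal/mol against the separated molecules.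

What happens if the structures stay and the method changes? Keeping the structures of the saddle point and of the minima on both sides as B3LYP-D3(BJ)/def2-SVP gave them, the barrier in electronic energy above the separated molecules in the gas phase is 17.6 kcal/mol at B3LYP-D3(BJ)/def2-SVP, 23.5 kcal/mol at M06-2X/6-311+G(d,p), 25.9 kcal/mol at M06-2X/def2-TZVP, 20.5 kcal/mol at PBE0-D3(BJ)/def2-TZVP and 25.3 kcal/mol at ωB97M-V/def2-TZVP. Each shift deserves its own check. With B3LYP-D3(BJ)/def2-SVP as the reference, M06-2X/6-311+G(d,p)//B3LYP-D3(BJ)/def2-SVP gives a barrier, counted from the separated molecules, that is 5.9 kcal/mol higher, in electronic energy in the gas phase. Next, with B3LYP-D3(BJ)/def2-SVP as the reference, M06-2X/def2-TZVP//B3LYP-D3(BJ)/def2-SVP gives a barrier, counted from the separated molecules, that is 8.3 kcal/mol higher, in electronic energy in the gas phase. And with B3LYP-D3(BJ)/def2-SVP as the reference, PBE0-D3(BJ)/def2-TZVP//B3LYP-D3(BJ)/def2-SVP gives a barrier, counted from the separated molecules, that is 2.9 kcal/mol higher, in electronic energy in the gas phase.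

Where does the step lead?

The path shows a reaction energy of -19.3 kcal/mol at B3LYP-D3(BJ)/def2-SVP in the gas phase, in electronic energy, between the minima at the two ends of the path. The same path has a reaction energy of -21.2 kcal/mol at ωB97M-V/def2-TZVP//B3LYP-D3(BJ)/def2-SVP in the gas phase, in electronic energy, between the minima at the two ends of the path. The step delivers a reaction energy of -27.2 kcal/mol at ωB97M-V/def2-TZVP//B3LYP-D3(BJ)/def2-SVP in the gas phase, in electronic energy, between the separate, relaxed molecules of the two sides. The blind forecast of -20.0 kcal/mol for the reaction energy in electronic energy between the separate, relaxed molecules of the two sides at ωB97M-V/def2-TZVP//B3LYP-D3(BJ)/def2-SVP in the gas phase turned out 7.2 kcal/mol too high.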